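Which groups sit on or next to the reacting atoms of this pair? The reaction as drawn is `CC(C)/[CH:2]=[S+:4]/[O-:9].c1csc([CH:6]=[CH2:1])n1>>CC(C)[C@H:2]1[S:4][O:9][C@H:6](c2nccs2)[CH2:1]1`. The step drawn here, read from left to right, is a 1,3-dipolar cycloaddition of a sulfine (a thiocarbonyl oxide) to an alkene. This sulfine has two forms, and this step starts from the one with the larger group on carbon across from the oxygen; its barrier and reaction energy count from that form alone.

What does the sulfine carry? C2 bears an isopropyl group and one hydrogen, and it is doubly bonded to S4. S4 bears the formal positive charge, and O9, bonded to S4, bears the formal negative charge.

What does the alkene carry? It is a vinyl group on a thiazole ring, joined through the ring carbon that lies between sulfur and nitrogen. That ring carbon is bonded to C6, which also bears one hydrogen. C1 is the methylene end of the vinyl group.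

Which bonds change? Two bonds form: C2-C1 and O9-C6. C2-S4 drops to a single bond, and C1-C6 drops to a single bond.

What does the product look like? It is a neutral ring of five atoms, in the order C2, S4, O9, C6, C1. C2 and C6 are its two stereocentres, with the methylene C1 between them.

The zero of every barrier is the separated molecules; nothing was optimised in a solvent model: the gas-phase geometries are kept, and the energy in such a model is computed on them as they are; every barrier here is an electronic energy at B3LYP-D3(BJ)/def2-SVP. This step's barrier stands at 3.2 kcal/mol in the gas phase and at 5.6 kcal/mol in a conductor-like polarizable continuum model of acetonitrile, and the shift is +2.4 kcal/mol. Looking at all 492 counted steps of this class, the shift of the barrier has +2.5 kcal/mol as its median and +1.2 kcal/mol to +3.6 kcal/mol as the span of eight in ten; this step belongs to those counted and lies within that span. As for a further step of this class, add 2.5 kcal/mol to the value in the gas phase, and the result estimates that step's barrier in the conductor-like model of acetonitrile, in most cases within 1.3 kcal/mol (so far does the span reach from its median); what the margin covers is the shift's spread among the counted steps, not a model's error; the margin of this class is larger than half of its median shift (1.3 kcal/mol against 2.5 kcal/mol): in eight of ten counted steps the barrier shifts the same way, by +1.2 kcal/mol at one end and +3.6 kcal/mol at the other. This step's barrier by the rule is 3.2 kcal/mol plus 2.5 kcal/mol, which is 5.7 kcal/mol; the calculation in the conductor-like model of acetonitrile gives 5.6 kcal/mol, and that leaves 0.1 kcal/mol, inside the margin; without the 2.5 kcal/mol of the rule the gap is 2.4 kcal/mol.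

How often such an estimate holds was counted on some computed cases of the class; for further cases it may hold less often.

This step's numbers are for its exo transition state. Oxidised sulfur needs a larger basis than def2-SVP. B3LYP-D3(BJ)/def2-SVP puts this step's gas-phase barrier too low: on the same geometries ωB97M-V/def2-TZVP gives 15.2 kcal/mol.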